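`O=[C:3]=[CH:6]Cl.O=[C:8]=[CH:5]C(F)(F)F`

Which bonds does this step make and unmake between its two molecules, and what stands at each carbon that takes part? A chlorine atom and a hydrogen sit on C6 of `O=[C:3]=[CH:6]Cl`, a trifluoromethyl group and a hydrogen sit on C5 of `O=[C:8]=[CH:5]C(F)(F)F`, and C3 and C8 each carry a doubly bonded oxygen; the right-hand side holds `O=[C:3]1[C@H:6](Cl)[C:8](=O)[C@H:5]1C(F)(F)F`. As drawn, from left to right, this step is a [2+2] cycloaddition of two ketenes to a cyclobutane-1,3-dione. Each starting molecule is a chain of three atoms joined by two double bonds: oxygen, central carbon, end carbon. The chain runs through C3 to C6 in the chlorine compound and through C8 to C5 in the trifluoromethyl compound. Each end carbon bonds to the central carbon of the other molecule: C6-C8 forms, and C3-C5 forms. In the same step, C6-C3 drops to a single bond, and C5-C8 drops to a single bond. Neither starting molecule contains a ring, whereas the product contains a ring of four carbon atoms. Each molecule supplies one central carbon and one end carbon to that ring. C3 and C8 stand across the ring from each other, as do C5 and C6, which places the chlorine atom and the trifluoromethyl group on opposite corners. C6 and C5 are both drawn with defined stereochemistry in the product. Throughout this class two molecules become one; both reaction energies are differences between the separate, relaxed molecules of the two sides, product side less reactant side; a single level serves throughout, B3LYP-D3(BJ)/def2-SVP in the gas phase, for geometries and harmonic frequencies too. This step has an electronic reaction energy of -28.7 kcal/mol; with zero-point energy it stands at -25.4 kcal/mol: a correction of +3.3 kcal/mol. Every vibration keeps some energy even at absolute zero, its zero-point energy; two molecules end as one, so free motion has turned into further vibrations, and the product side holds more zero-point energy. Over all 22,029 computed steps in which two molecules become one, whatever their class, none larger than 28 non-hydrogen atoms, the median of the corrections is +4.5 kcal/mol and four in five fall between +3.4 kcal/mol and +5.6 kcal/mol; a step of an unknown class can go by this: add 4.5 kcal/mol to its electronic reaction energy, give or take 1.1 kcal/mol. That count is mostly of cycloadditions, though, and a whole class of any kind can lie outside its margin. For the 52 steps counted in this class alone the correction has a median of +3.4 kcal/mol and spans +3.2 kcal/mol to +3.7 kcal/mol in four cases of five; this step's own correction lies inside that range. On a further step of the class the estimate of the reaction energy with zero-point energy is its electronic reaction energy plus 3.4 kcal/mol, give or take 0.3 kcal/mol (how far that range reaches from its median); neither margin says how accurate a reaction energy is at this level: each measures the spread of the correction. For this step the coarser estimate is -24.2 kcal/mol, the computed value -25.4 kcal/mol: 1.2 kcal/mol away, outside the coarser rule's margin of 1.1 kcal/mol. By the class's rule the estimate is -28.7 kcal/mol plus 3.4 kcal/mol, or -25.3 kcal/mol: a gap of 0.1 kcal/mol to the computed -25.4 kcal/mol, inside that rule's margin of 0.3 kcal/mol; here the class's rule comes nearer.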